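`NC(=O)/[CH:8]=[CH:9]/[CH:1]=[CH:7]/CCC[CH:6]=[CH2:2]`

Let us begin with what hangs on the reacting atoms as drawn. C8 carries the amide group. C7 carries a chain of three methylene carbons, and that chain runs on to C6. C2 is the methylene end of the terminal double bond C6-C2. C9 and C1 carry only hydrogen, and they link C8 to C7 through the conjugated diene made of those four carbons. Let us put the whole step on the board: `NC(=O)/[CH:8]=[CH:9]/[CH:1]=[CH:7]/CCC[CH:6]=[CH2:2]>>NC(=O)[C@H:8]1[CH2:2][C@@H:6]2CCC[C@H:7]2[CH:1]=[CH:9]1`.

As drawn, from left to right, this step is an intramolecular Diels-Alder reaction.

Two bonds form, C7-C6 and C8-C2. C1-C9 rises to a double bond, while C7-C1, C9-C8 and C6-C2 each drop to a single bond. As drawn, the product holds a five-membered ring fused to a six-membered ring. The ring fusion at the transition state is trans, and the carbonyl group on C8 is s-cis.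

What would one expect from these structures alone? The forecaster reasoned that the amide group would pull electrons from the diene. It thought the plain terminal alkene would offer no donor in return. That pairing should place the transition state near the middle of the path. The forecaster expected one stage with no intermediate along the way. The forecaster reasoned that the short tether would force C7-C6 to change before C8-C2. The forecaster judged that the trans fusion on that tether would add to the barrier.

Now we turn to the calculation and walk along the path. Here the level is B3LYP-D3(BJ)/def2-SVP in the gas phase, energies are told in electronic energy and a barrier is measured from the minimum at the reactant end of the path, save where something else is named. Bond orders are Wiberg bond orders in the IAO basis.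

For C7-C6 and C8-C2, the point at 4% of the stretch of the path in which the bonds change has an electronic energy at B3LYP-D3(BJ)/def2-SVP in the gas phase of 9.7 kcal/mol above the minimum at the reactant end of the path, with 2.62 Å for C7-C6 (bond order 0.06), 2.71 Å for C8-C2 (0.06).

We stay with the same atoms, C7 and C6, C8 and C2, further up the path. The point at 46% of that stretch has an energy of 19.5 kcal/mol, with 2.17 Å for C7-C6 (bond order 0.38), 2.27 Å for C8-C2 (0.36).

Where does the transition state lie? 46% of the stretch of the path in which the bonds change lies before the transition state. The blind forecast that the transition state would be central does not hold: at the transition state the two forming bonds stand, on average, at 37% of their change in bond order; under 40% counts as early and over 60% as late, so it is early; the per cent of the stretch measures something else, the place on the way.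

How high is the saddle point? The calculation gives a barrier of 23.6 kcal/mol at ωB97M-V/def2-TZVP//B3LYP-D3(BJ)/def2-SVP in the gas phase, in electronic energy, above the minimum at the reactant end of the path. Beside it stands a barrier of 19.5 kcal/mol at B3LYP-D3(BJ)/def2-SVP in the gas phase, in electronic energy, above the minimum at the reactant end of the path. The blind forecast of 27.0 kcal/mol for the barrier in electronic energy above the minimum at the reactant end of the path at B3LYP-D3(BJ)/def2-SVP in the gas phase turned out 7.5 kcal/mol too high.

Do C7-C6 and C8-C2 change one after the other? The blind forecast that C7-C6 would change before C8-C2 along the path stays open: the calculation does not settle it. C7-C6 reaches half of its change at 53% of the stretch of the path in which the bonds change, and C8-C2 reaches half of its change at 55% of that stretch. As to the number of stages, the blind forecast that the path would run in one stage holds: along the path the bonds change in one stage.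

The path goes on beyond the point at 46% of the stretch of the path in which the bonds change: the energy there is still 51.2 kcal/mol above the minimum at the product end of the path. The step as drawn has a reaction energy of -31.7 kcal/mol at B3LYP-D3(BJ)/def2-SVP in the gas phase, in electronic energy, between the minima at the two ends of the path.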